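`CC(C)C/[C:5](C)=[S+:2]/[O-:6].FC(F)(F)[C:8]#[CH:3]>>CC(C)C[C@@:5]1(C)[S:2][O:6][CH:3]=[C:8]1C(F)(F)F`

`C/[C:5](C1CCCC1)=[S+:2]\[O-:6].FC(F)(F)[C:8]#[CH:3]>>C[C@:5]1(C2CCCC2)[S:2][O:6][CH:3]=[C:8]1C(F)(F)F`

Read from left to right, both reactions drawn here are of one class: each is a 1,3-dipolar cycloaddition of a sulfine (a thiocarbonyl oxide) to an alkyne.

In the isobutyl member and the cyclopentyl member alike, the alkyne is the same molecule and the same atoms react. The alkyne is a terminal one: C3 carries a hydrogen, C8 carries a trifluoromethyl group, and C8-C3 is drawn as a triple bond. The sulfine presents a three-atom unit of C5, S2 and O6, drawn with a positive charge on S2 and a negative charge on O6; C5 is doubly bonded to S2, and S2 is singly bonded to O6. Two new bonds form in each reaction: C5-C8 joins the sulfine carbon to the substituted alkyne carbon, and O6-C3 joins the oxygen to the alkyne carbon that bears the hydrogen. C5-S2 drops to a single bond, C8-C3 is drawn as a double bond in the product, and no bond breaks as drawn. A methyl group sits on C5 in each member. The one group that is changed is the other substituent on C5, an atom that gains a bond: an isobutyl group, attached through its methylene carbon, in the isobutyl member, and a cyclopentyl group, attached through a ring carbon, in the cyclopentyl member. Each product is a neutral five-membered ring of C5, S2, O6, C3 and C8, with the trifluoromethyl group on C8 and both carbon substituents of the sulfine on C5.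

The numbers compared are electronic energies at B3LYP-D3(BJ)/def2-SVP; the zero of both barriers is the separated molecules; one set of geometries, from the gas phase, serves both media; which barrier is the lower is said only for gaps over 1.0 kcal/mol.

For the isobutyl member the barrier in the gas phase is 8.2 kcal/mol, for the cyclopentyl member it is 6.2 kcal/mol, a gap of 2.0 kcal/mol with the cyclopentyl member as the lower.

In a conductor-like polarizable continuum model of acetonitrile the calculation gives 12.1 kcal/mol for the isobutyl member and 10.1 kcal/mol for the cyclopentyl member; between the two lies a gap of 2.0 kcal/mol, the cyclopentyl member being the lower.

Between the gas phase and the conductor-like model of acetonitrile the two barriers move by +3.9 kcal/mol (the isobutyl member) and +3.9 kcal/mol (the cyclopentyl member); the gap, the cyclopentyl member's barrier less the isobutyl member's, stays at -2.0 kcal/mol: unchanged to the tenth.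

Over 613 counted pairs, made of 496 reactions of this class, a single barrier moves by a median of 3.1 kcal/mol, the gap of a pair by a median of 0.4 kcal/mol, signs left aside; eight of ten gaps stay within 1.0 kcal/mol; the order that is called in the gas phase, in 310 pairs, stands in the conductor-like model of acetonitrile in 245, is turned round in 1 and is too close to call in 64; the class's count takes in this pair too.

As for a further pair of this class, what the gap is in the gas phase serves as the estimate in the conductor-like model of acetonitrile, and eight of ten stay within 1.0 kcal/mol of that; against a gap's 0.4 kcal/mol, a barrier's own median move is 3.1 kcal/mol: twice as much or more; the 1.0 kcal/mol comes from the spread of the gaps' moves and says nothing of the error of the continuum model.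

This pair's gap moves by 0.0 kcal/mol, within the allowance of 1.0 kcal/mol; the pair's order holds: the cyclopentyl member has the lower barrier in the gas phase and in the conductor-like model of acetonitrile.

How often such an estimate holds was counted on some computed cases of the class; for further cases it may hold less often.

A basis as small as def2-SVP describes oxidised sulfur poorly. On the same geometries the more reliable ωB97M-V/def2-TZVP gives gas-phase barriers of 19.1 kcal/mol for the isobutyl member and 17.2 kcal/mol for the cyclopentyl member.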